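Here is the molecule you asked about, the one whose amide turns: `C[c:3]1ccc(Cl)c[c:1]1[C:7]([N:4]1[CH2:2][C@H](NC(=O)c2ccc3ccccc3c2)C(=O)N(CC(=O)N[C@H]2CC(=O)O[C@@H]2O)CC[CH2:6]1)=[O:5]`. Start at the far end, at the lactone ring, where a hydroxyl group sits on the carbon beside the ring oxygen. The next ring carbon holds an amide nitrogen, and that amide leads through a methylene group to the nitrogen of a lactam. This lactam belongs to a saturated ring. From the lactam carbonyl, one way round passes a carbon bearing a naphthalene carboxamide, then C2, and arrives at N4. From the lactam nitrogen, the other way round runs along a chain of methylene groups to C6, which also reaches N4. The third group on N4 is C7, which holds O5 and joins C1 of an aromatic ring. That ring has a methyl group on C3, beside C1, and a chlorine further round.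

No bond forms or breaks: this is a turn about the carbon-nitrogen bond in a tertiary amide. The moving part is C7-N4, with C2 and C6 on its nitrogen end, and O5 and C1 on its carbon end. The neural network potential OrbMol v2 supplied both geometries and energies.

The drawing leaves several questions open. Which ring carbon stands beside O5, and do the two trade places? How far does C7-N4 stretch? Does N4 stay in one plane with its neighbours? Does the aromatic ring keep its pose? What does the trip cost?

Take the nitrogen end first. Before the turn C6 stands on the side of O5, and after the turn C2 does. The dihedral angle O5-C7-N4-C6 goes from about 0° before the turn to 67° in the transition state and to about -175° after the turn. The torsion angle O5-C7-N4-C2 is about 180° before the turn, -63° at the transition state and about 5° after the turn. At the transition state both groups on N4 lean toward O5, one on each face of the carbonyl plane. At the saddle point C7-N4 reads 1.44 Å; it is 1.36 Å before the turn and 1.37 Å after the turn. At the saddle point the angle sum at N4 comes to about 340°; it is 360° before the turn and 360° after the turn. Only one of the two paths over the top was computed.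

Now look at the carbon end. C7-O5 is 1.22 Å before the turn, 1.21 Å at the saddle and 1.22 Å after the turn. C7-C1 is 1.50 Å before the turn, 1.49 Å in the transition structure and 1.50 Å after the turn. C1-C7 turns as well on the way. Before the turn the twist about C1-C7 (zero when flat) is about 90°, at the saddle point about 10°, after the turn about 80°. OrbMol v2 was fitted to ωB97M-V/def2-TZVPD.

That leaves the bill for the trip. Energies are gas-phase electronic energy, measured from the first minimum. The second minimum sits 2.7 kcal/mol above the first. The path crosses a saddle point 16.1 kcal/mol above the start, and the far side faces a return barrier of 13.4 kcal/mol. The path was followed from one starting conformer.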